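`O=C1/C(=C/c2ccc(F)cc2)[CH2:1][N:6]([C:3](=[O:2])[c:4]2c(F)ccc(Cc3n[nH]c(=O)c4ccccc34)[cH:7]2)[CH2:5]/C1=C\c1ccc(F)cc1`

Begin at the far end of this drawing, at the fused pair of rings: a benzene ring sharing an edge with a ring that holds a carbonyl and adjacent nitrogens. From there a methylene bridge leads to a fluorinated benzene ring. C4 of that ring, next to the carbon bearing the fluorine, carries the carbonyl carbon C3 with its oxygen O2. C3 bonds on to N6, which sits in another ring between the methylenes C1 and C5, with a ketone opposite and a fluorobenzylidene arm on each carbon beside that ketone. The moving part is C3-N6, the link between the carbonyl and this ring. No bond forms or breaks: this is a rotation about the carbon-nitrogen bond in a tertiary amide. The atoms to watch are O2 on one side of that bond and C1 and C5 on the other. OrbMol v2 (a neural network potential) yielded both geometries and energies.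

The forecaster saw the drawing, the type of step and a note on the start, and no number. It read C3-N6 as the link of a tertiary benzamide and reasoned that the turn had to break the amide conjugation, with the nitrogen lone pair swinging into the carbonyl plane and N6 going pyramidal at the saddle point. It placed the barrier below that of a simple dialkyl amide: the aryl group competed for the carbonyl's electrons, though the ortho fluorine twisted that ring aside, the unsaturated ketone framework made N6 a poorer donor, and the gas phase gave the polar planar form no help. It also reckoned that crowding between the ring methylenes and the aryl group eased at the saddle point, while any electrostatic repulsion between the fluorine and O2 stayed minor. It took the two ends as almost equal, with C1 and C5 near mirror images and only remote groups differing (a slip, as the groups on the two sides of the ring are identical), and it pictured a nearly symmetric profile. It saw the axis stretching toward a nearly single bond on a pyramidal nitrogen.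

Now for the calculation. OrbMol v2 approximates ωB97M-V with def2-TZVPD. Start with the axis. C3-N6 is 1.37 Å at the outset, 1.43 Å at the top and 1.36 Å at the finish. The guess for the axis at the saddle point, 1.44 Å, lay 0.01 Å too long. The ring end of the bond comes next. At the top the sum of the three bond angles at N6 comes to about 335°; it is 352° at the outset and 360° at the finish. The torsion angle O2-C3-N6-C1 moves from about -10° at the outset to 51° at the top and to about 175° at the finish. At the top the torsion angle O2-C3-N6-C5 comes to -75°; it is about -160° at the outset and about -10° at the finish. At the top both groups on N6 lean toward O2, one on each face of the carbonyl plane. C1 and C5 trade places: C1 is on the side of O2 at the outset, C5 at the finish. The aryl side has its own story. C3-C4 turns as well on the way. The tilt about C3-C4, counted from flat, goes from about 60° at the outset to about 35° at the top and to about 60° at the finish. C3-C4 runs from 1.50 Å at the outset to 1.49 Å at the top and to 1.50 Å at the finish. At the top C3-O2 measures 1.21 Å; it is 1.22 Å at the outset and 1.22 Å at the finish. The energy comes last. The scale is gas-phase electronic energy, from the starting form. The turn costs a 17.6 kcal/mol barrier. A single initial conformer stands behind the barrier. On the barrier the forecaster said 14.0 kcal/mol, which is 3.6 kcal/mol too low. The end minus the start comes to 0.8 kcal/mol, and the two count as level. C1 and C5 are alike in the drawing, so any gap between the ends comes from the shape of the rest. Just one of the two paths over the top was followed.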